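In `Cl[C:6]1=[CH:8][CH2:1][C:5](=[O:4])[CH2:7]1>>[O+:4]#[C-:5].Cl[C:6]([CH:8]=[CH2:1])=[CH2:7]` C1-C5 and C7-C5 have to break, C1-C8 and C6-C7 each rise to a double bond, C5-O4 rises to a triple bond, and C8-C6 drops to a single bond. The step drawn here, read from left to right, is a cheletropic loss of carbon monoxide from a cyclic ketone to a diene.

The ketone `[O:4]=[C:5]1[CH2:1][CH:8]=[C:6](Cl)[CH2:7]1` is a five-membered ring, closed through C5, C1, C8, C6 and C7 in that sequence. C5 is the carbonyl carbon and carries O4. Its two ring neighbours are C1 and C7, both methylene groups. The double bond of the ring joins C6 and C8. Chlorine sits on C6, and C8 carries one hydrogen. The ketone is therefore unsymmetrical as drawn: C7 is attached to the chlorine-bearing C6, whereas C1 is attached to C8, which bears hydrogen.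

The two products share out the atoms of the ketone. C5 and O4 leave as carbon monoxide, `[C-:5]#[O+:4]`, drawn with a triple bond, a positive formal charge on O4 and a negative formal charge on C5. The other four carbons stay in one open chain, running C7, C6, C8, C1, and make up the diene `[CH2:1]=[CH:8][C:6](=[CH2:7])Cl`. C7 and C1 are the two methylene ends of this diene, and C6 and C8 are its two inner carbons, joined by the single bond that stands between the two double bonds. Chlorine stays on C6, so in the diene it sits on an inner carbon, next to the methylene end C7.

The hydrogens stay in place as well. C1 and C7 each keep two hydrogens and C8 keeps one, so the five hydrogens of the ketone are the five hydrogens of the diene. Every atom pair that is bonded in the products is already bonded in the ketone. The whole change therefore consists of the departure of C5 from its two ring neighbours and of shifts of bond order along bonds that exist from the start. O4 stays attached to C5 throughout the step.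

How far a bond has come means the share that it has made of its change in Wiberg bond order between the path's two ends; energies are electronic, at B3LYP-D3(BJ)/def2-SVP, in the gas phase, counted from the minimum at the reactant end of the path. 53.4 kcal/mol is the barrier, +29.2 kcal/mol the reaction energy. At the saddle point C1-C5 measures 2.13 Å (bond order 0.41) and C7-C5 measures 2.12 Å (bond order 0.41). 57%: so far, on the mean, the two breaking bonds have come at the saddle point; over 333 steps of the class, computed alike, the median is 58%, and the middle eight tenths run from 56% to 60%: this step lies at the lower edge of that span, within a point of its end. Cut in two at their median reaction energy, +28.4 kcal/mol, these steps stand so: the less uphill half has its saddle points at a median of 57%, the other half at 58%: within a point of each other: in this class the two halves do not part; this step is of the more uphill half. Beside two other classes computed alike, from the most downhill on, each with its median reaction energy and the median of how far the bonds have come at its saddle points: 120 steps of the kind an epoxidation of an alkene by a peracid (the Prilezhaev reaction): -52.6 kcal/mol, 28%; 90 steps of the kind a Wolff rearrangement: -23.2 kcal/mol, 40%; this step's own class, 333 steps: +28.4 kcal/mol, 58%. On a next step of this step's class allow for 2 points to either side of the class's median: eight of ten or more of its steps lie within that. At the more reliable ωB97M-V/def2-TZVP the median reaction energy for the Wolff rearrangement would be about -33 kcal/mol in place of -23.2 kcal/mol.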